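Let us put the step on the board, labels and all: `n1ncn(/N=C2/c3cc([cH:3][cH:8][c:1]3N(CN(C)C)C2=O)C)c1.F[C:2](F)F>>[C@H:8]1([C:2](F)(F)F)[C:1]2N(C(/C(C2=CC(=[CH:3]1)C)=N\n1cnnc1)=O)CN(C)C`.

The forecaster's first thought on seeing these structures was of a strongly electrophilic carbon radical that should seek out the electron density of the ring. The step is an attack of a small carbon radical at a ring carbon of a six-membered aromatic ring. Let us read what the drawing gives us. C2 carries three fluorines and is the radical carbon of the trifluoromethyl radical. C8 is a ring carbon bearing one hydrogen, and it is bonded to C1 and C3. C1 carries the nitrogen that bears the dimethylaminomethyl arm. In the product C8 holds its hydrogen and the new trifluoromethyl group. C8-C2 forms, C8-C1 and C3-C8 drop to single bonds as drawn, and the radical centre is drawn on C1.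

The forecaster reasoned that the ring would give up part of its aromatic stabilisation. It reasoned that the strong new carbon-carbon bond would offset this cost early. The forecaster assumed that the nitrogen on C1 would donate into the ring and that the methyl group would add slight activation. The forecaster expected the free energy barrier to come from the entropy lost when two species become one, with the electronic part counting for less. The forecaster inferred from a clearly exothermic step that the transition state should be early. It expected the forming C8-C2 bond to remain long, well beyond a normal single bond, with only slight pyramidalisation at C8.

So we turn to the calculation and ask two things: how high is the climb, and how long is the forming bond at the transition state?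

Counting starts at the isolated molecules, with gas-phase free energy (298 K, 1 atm, low modes after Grimme). Both geometries and energies were produced by a neural network potential, OrbMol v2.

For the climb, we arrive at a barrier of 14.7 kcal/mol. The blind guess of 11.0 kcal/mol for the barrier was 3.7 kcal/mol too low. The step as a whole comes with a -10.1 kcal/mol reaction energy, between the separated, relaxed molecules of both sides. The path began from one initial conformer.

Now the bonds around C8, picture by picture. We begin with C8-C1 of length 1.38 Å at the path's start and C3-C8 at 1.39 Å at the reactant end of the path. The next picture shows C8-C1 measuring 1.40 Å in the transition structure and C3-C8 at 1.42 Å in the transition state. The third picture has C8-C1 of length 1.49 Å at the path's product end, C3-C8 at 1.51 Å at the path's end and C8-C2 at 1.54 Å at the path's end. The remaining distance on our board is C8-C2 at 2.21 Å at the saddle. The forecast of 2.40 Å for C8-C2 turned out 0.19 Å too long. The potential imitates ωB97M-V in def2-TZVPD. One shift fitted to DFT on similar steps raised the energy of the separated reactants by four tenths of a kcal/mol.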